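Which groups sit at the reacting atoms? On the left stands `C[C:1](C)=[O+:3][O-:4]`: two methyl groups sit on C1, and the terminal oxygen O4 carries a formal minus charge beside the formal plus charge on O3. Next to it stands `Clc1cccc(CC[SH:8])c1`: S8 carries H8 and a chain of two methylene groups, and that chain ends at a benzene ring with a chlorine atom meta to it.

What stands on the other side? A single molecule, `C[C:1](C)([O:3][OH:4])[S:8]CCc1cccc(Cl)c1`.

The step drawn here, read from left to right, is an addition of the S-H bond of a single thiol molecule across a carbonyl oxide, computed in the gas phase.

Which bonds are new on the product side? There are two. C1-S8 forms, joining the carbon of the carbonyl oxide to the sulfur of the thiol. O4-H8 forms at the terminal oxygen.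

Which bond is gone? There is one: S8-H8 breaks, and the hydrogen that stood on sulfur in the thiol stands on oxygen in the product.

What becomes of the double bond at C1? C1-O3 drops to a single bond. C1 has three neighbours on the left and four on the right.

What is left of the formal charges? The plus on O3 and the minus on O4 have no counterpart on the product side, where every atom is formally neutral. O3, O4 and H8 make up a hydroperoxy group on C1, and S8 is now a thioether sulfur, attached to that same carbon.

A single level serves throughout, B3LYP-D3(BJ)/def2-SVP in the gas phase, for geometries and harmonic frequencies too; the two reaction energies told here are taken between the separate, relaxed molecules of the two sides, as the product side's energy less the reactant side's; throughout this class two molecules become one; the free energies refer to 298.15 K and to ideal gases at 1 atm each; by the entropy term is meant minus the temperature times the step's change of entropy: plus where entropy falls, minus where it rises.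

The electronic reaction energy of this step, -42.9 kcal/mol, becomes -25.1 kcal/mol in free energy: the correction amounts to +17.8 kcal/mol.

+14.0 kcal/mol is the entropy term by itself: two freely moving molecules have become one, which trades translation and rotation for vibration; beside the entropy term stands +3.8 kcal/mol of zero-point energy and thermal enthalpy.

Across all classes, over 30,148 computed steps in which two molecules become one (none larger than 28 non-hydrogen atoms), the middle one of the corrections is +18.1 kcal/mol; four in five stay between +16.0 kcal/mol and +19.8 kcal/mol; a step of an unknown class can go by the rule by the count of molecules: add 18.1 kcal/mol to its electronic reaction energy, with a margin of 2.1 kcal/mol. The margin is too narrow for some kinds of joining, though, whose correction is only about 15 kcal/mol.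

Taken by itself, this class has 92 counted steps with a median correction of +17.8 kcal/mol, and +17.0 kcal/mol to +19.1 kcal/mol holds four in five; this step's own correction lies inside that range.

The class's own rule puts the reaction energy in free energy of a further step of the class at its electronic reaction energy plus 17.8 kcal/mol, margin 1.3 kcal/mol, and at least four in five of the counted corrections lie that near the median; it is the correction's spread that the margin measures: how accurate the reaction energy is at this level is another matter.

The rule by the count of molecules, worked on this step, gives -24.8 kcal/mol where the calculation has -25.1 kcal/mol: 0.3 kcal/mol apart, inside that rule's margin of 2.1 kcal/mol.

The class's rule on this step: -42.9 kcal/mol plus 17.8 kcal/mol gives -25.1 kcal/mol, which is the computed value to the tenth; here the class's rule comes nearer.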